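Let us put `C[C:2](C)([C:8]#[N:3])[CH2:9][CH3:7]` on the board and read what sits where. C2 is a quaternary carbon: it carries two methyl groups, the cyano group through C8, and an ethyl chain through C9. C9 is a methylene bonded to C7, and C7 is the terminal methyl carbon of that chain, one of whose hydrogens we call H7. N3 is the nitrogen end of the cyano group, triply bonded to C8.

On the product side we have `[CH2:7]=[CH2:9]` and `C[C:2](C)=[C:8]=[NH:3]`. So the ethyl chain leaves as ethene and H7 ends on nitrogen. Reading the bonds off the drawings: N3-H7 forms, C7-H7 breaks, C9-C2 breaks. Along with that, C7-C9 rises to a double bond, C2-C8 rises to a double bond, and C8-N3 drops to a double bond. If we trace the reacting atoms round, N3, H7, C7, C9, C2, C8, we get the ring of six atoms that the transition state has.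

What is open? Where on the path does the transition state lie? Does the hydrogen move in the same stage as the carbon-carbon cleavage? How high is the climb?

Two conventions, and then we walk. For everything that concerns how far a bond has come, bond orders are Wiberg bond orders in the IAO basis. For the heights, energies are given in electronic energy at B3LYP-D3(BJ)/def2-SVP in the gas phase, unless something else is named, and a barrier is counted from the minimum at the reactant end of the path.

We begin in the middle of the stretch and look at three things: how close H7 stands to nitrogen, how firmly C7 holds it, and how far C9 stands from C2. In the calculation, at 50% of the stretch of the path in which the bonds change the electronic energy at B3LYP-D3(BJ)/def2-SVP in the gas phase is 54.6 kcal/mol above the minimum at the reactant end of the path, with N3-H7 at 1.56 Å (bond order 0.17), C7-H7 at 1.15 Å (0.74), C9-C2 at 2.26 Å (0.59).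

Is there a pause anywhere, a resting place between the cleavage and the hydrogen transfer? According to the computed profile, the path has a single stage.

Next we ask where the top is. On this path the transition state comes at 63% of the stretch of the path in which the bonds change, and judged by how far the bond changes have come, the transition state is late. How do the two breaking bonds compare there? The bond orders say that at the transition state, C9-C2 and C7-H7 are about equally far along.

Now the height of that top. The path itself has a barrier in electronic energy above the minimum at the reactant end of the path at B3LYP-D3(BJ)/def2-SVP in the gas phase that comes to 62.7 kcal/mol. A single-point energy on the same geometries yields a barrier in electronic energy above the minimum at the reactant end of the path at ωB97M-V/def2-TZVP//B3LYP-D3(BJ)/def2-SVP in the gas phase that comes to 71.5 kcal/mol.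

Finally we go to the product end and look at the same three contacts again, asking what holds H7 now and what remains between ethene and the other fragment. There, at 98% of the stretch of the path in which the bonds change the electronic energy at B3LYP-D3(BJ)/def2-SVP in the gas phase is 53.5 kcal/mol above the minimum at the reactant end of the path, with N3-H7 at 1.04 Å (bond order 0.81), C7-H7 at 2.00 Å (0.06), C9-C2 at 2.66 Å (0.06).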